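What is joined to what when this carbene meets this alkyne, and what sits on each reacting atom? Let us go slowly and read the groups off the drawing, `[F:6][C:8][F:5].CCC(C)(C)[C:4]#[CH:7]>>CCC(C)(C)[C:4]1=[CH:7][C@:8]1([F:6])[F:5]`: C8 carries two fluorine atoms, C7 carries one hydrogen, and C4 carries a carbon that bears two methyl groups and an ethyl group. As drawn, from left to right, this step is an addition of a singlet carbene to an alkyne (a cyclopropene forms). On the left stand two separate molecules. One is difluorocarbene, three atoms in all, with C8 bonded to F5 and F6 and to nothing else. The other is a terminal alkyne, an open chain whose triple bond joins C4 and C7, with C7 at the end of the chain. On the right stands a single molecule, a cyclopropene, whose three-membered ring is built from C4, C7 and C8. Two bonds are new on that side, C8-C7 and C8-C4. No bond drawn on the left is gone. C7-C4 is a triple bond in the alkyne and a double bond in the ring. C8 has four neighbours in the cyclopropene: F5, F6, C7 and C4. Both levels are run on one set of geometries, from B3LYP-D3(BJ)/def2-SVP; by reaction energy is meant the difference between the separate, relaxed molecules of the two sides; electronic energies in the gas phase are used throughout. This step's reaction energy reads -54.8 kcal/mol at B3LYP/def2-SVP and -58.4 kcal/mol at B3LYP-D3(BJ)/def2-SVP; that is a shift of -3.6 kcal/mol. For this class (239 counted steps), the shift has a median of -4.7 kcal/mol, eight of ten from -7.8 kcal/mol to -3.3 kcal/mol; among those counted, this step lies inside that span. Given a further step of the class, its reaction energy at B3LYP/def2-SVP less 4.7 kcal/mol stands for the one at B3LYP-D3(BJ)/def2-SVP, with a margin of 3.1 kcal/mol, as far as that span reaches from the median; such a margin covers the move from one level to the other and says nothing of the error left at the second. Worked on this step, -54.8 kcal/mol less 4.7 kcal/mol makes -59.5 kcal/mol, against -58.4 kcal/mol at B3LYP-D3(BJ)/def2-SVP, a gap of 1.1 kcal/mol, inside the margin. With the geometries unchanged, a better level, ωB97M-V/def2-TZVP, gives this step a reaction energy of -51.2 kcal/mol.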